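Let us put both partners on the board and read what hangs on the reacting atoms. The first is `Br[C:3]#[N+:4][O-:5]`: a bromine sits on C3, C3 is drawn triply bonded to N4, N4 carries the formal positive charge, and O5 at the end of the chain carries the formal negative charge. The second is `COC(=O)[C:7](F)=[CH2:6]`: C6 is a plain methylene end, while C7 holds both a fluorine and the methyl ester group. The product is `COC(=O)[C@@:7]1(F)[C:3](Br)=[N:4][O:5][CH2:6]1`, a ring of five atoms as drawn, with C7 now bearing four different neighbours.

Which bonds have to change? C3-C7 forms and O5-C6 forms. In the drawings C3-N4 drops to a double bond and C7-C6 drops to a single bond. The reacting atoms C3, N4, O5, C6 and C7 make up a ring of five at the transition state, and there the ester carbonyl group is s-cis to the reacting C7-C6 double bond.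

We now write our questions at the side of the board. How high is the climb? Where on the path does the transition state lie? Does the ring close in one go, or is there a stop on the way? And how do the two new bonds stand relative to one another at the top?

Two conventions come next, and then we walk. For the energies, unless something else is named, an energy here is an electronic energy at B3LYP-D3(BJ)/def2-SVP in the gas phase, and a barrier is counted from the complex of the two partners. For the bonding, by bond order is meant the Wiberg bond order in the IAO basis, by charge the IAO charge.

We begin on the reactant side and look at the two gaps that have to close, bromine-bearing C3 facing fluorine-bearing C7, and O5 facing the methylene carbon C6. In the calculation, at 23% of the stretch of the path in which the bonds change the electronic energy at B3LYP-D3(BJ)/def2-SVP in the gas phase is 11.5 kcal/mol above the complex of the two partners, with C3-C7 at 2.38 Å (bond order 0.15), O5-C6 at 2.32 Å (0.17).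

Where is the top? The computed path says that the transition state lies at 34% of the stretch of the path in which the bonds change. Judged by how far the bond changes have come, the transition state is early. For the two new bonds, at the transition state, O5-C6 and C3-C7 are about equally far along.

How high is that top? The optimised saddle point stands for a 12.6 kcal/mol barrier in electronic energy above the complex of the two partners at B3LYP-D3(BJ)/def2-SVP in the gas phase. Beside it we write the second value on the same geometry, a 15.4 kcal/mol barrier in electronic energy above the complex of the two partners at ωB97M-V/def2-TZVP//B3LYP-D3(BJ)/def2-SVP in the gas phase.

Is there any stop between here and the ring? As for the profile, the path runs in one stage.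

Now we step across to the product side and look at the same two contacts again, and at the energy that goes with them. There, at 74% of the stretch of the path in which the bonds change the electronic energy at B3LYP-D3(BJ)/def2-SVP in the gas phase is 7.7 kcal/mol below the complex of the two partners, with C3-C7 at 1.82 Å (bond order 0.74), O5-C6 at 1.84 Å (0.71).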